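Which bonds have to be made and broken in `C[c:9]1[c:3](O)o[cH:6][c:4]1O>>C[C:9]1=[C:4](O)[CH:6]2O[C:3]21O`? One bond forms, C3-C6, and the other three changes, at C3-C9, C4-C9 and C4-C6, are changes of order. A class means here the same pattern of bonds that form, break or change their order, between the same elements; its members are steps of two public data sets, computed anew.

Now look at what you start from. The reactant is a furan, a five-membered ring of one oxygen and four carbons. Go round it from the oxygen and you meet C3, C9, C4 and C6, and then the oxygen again. What does each carbon carry? C3 bears a hydroxyl group, C9 a methyl group, C4 a second hydroxyl group and C6 a hydrogen. Draw the ring with two double bonds and you put them at C3-C9 and C4-C6, with C4-C9 as the single bond between them.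

Where does the new bond go? C3 and C6 are the two carbons attached to the ring oxygen, and in the furan they have no bond to each other. As C3-C6 forms, C3-C9 drops to a single bond, C4-C6 drops to a single bond, and C4-C9 rises to a double bond. No bond breaks, and no hydrogen changes its atom: the two molecules are isomers.

What is new in the product, `C[C:9]1=[C:4](O)[CH:6]2O[C:3]12O`? You now have two rings sharing C3-C6: a three-membered ring of C3, C6 and the oxygen, and a four-membered ring of C3, C6, C4 and C9. C3 now bears the oxygen, its hydroxyl group, C6 and C9, all by single bonds; C6 bears the oxygen, its hydrogen, C3 and C4. The new double bond carries the hydroxyl group on C4 and the methyl group on C9.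

Geometries from B3LYP-D3(BJ)/def2-SVP; on them electronic energies in the gas phase, barriers from the minimum at the reactant end of the path. From M06-2X/def2-TZVP to ωB97M-V/def2-TZVP this step's barrier goes from 82.5 kcal/mol to 81.0 kcal/mol: by -1.5 kcal/mol. Its class, 59 steps computed alike, has a median of -1.2 kcal/mol for that change, with eight of ten from -2.1 kcal/mol to -0.6 kcal/mol: this step lies inside that span. What to allow for on a next step of this class computed alike: 0.9 kcal/mol around the barrier at M06-2X/def2-TZVP with the class's median added, as in eight of ten or more of these steps. On this step itself 82.5 kcal/mol with the median added gives 81.3 kcal/mol, 0.3 kcal/mol from the 81.0 kcal/mol at ωB97M-V/def2-TZVP: within that allowance; taken as it is, the barrier at M06-2X/def2-TZVP misses that at ωB97M-V/def2-TZVP by 1.5 kcal/mol; this step is one of the 59 steps counted.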